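Start at the reactant end of the path and accept only what the structures show. The reaction as drawn is `CC(=O)[N-:8][N+:2](C)=[CH2:1].C[C:6]#[C:9]C(F)F>>CC(=O)[N:8]1[N:2](C)[CH2:1][C:9](C(F)F)=[C:6]1C`. As drawn, from left to right, this step is a 1,3-dipolar cycloaddition of an azomethine imine to an alkyne.

Take the partner with the two nitrogens atom by atom. N8 carries an acetyl group and a negative formal charge, and it is bonded to N2. N2 carries a methyl group and a positive formal charge, and it is double-bonded to C1, a methylene end. The other partner is an alkyne with two different ends: C6 bears a methyl group and C9 bears a difluoromethyl group. Two bonds form, C1-C9 and N8-C6.

Look at the right-hand side of the arrow and check the rest. C1-N2 is drawn double on the left and single on the right, and C9-C6 is drawn triple on the left and double on the right. Both nitrogens stand without formal charge on the right. The product as drawn holds a five-membered ring. Its members are N8, N2, C1, C9 and C6, and the acetyl group stays on N8.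

All of that is bookkeeping from the drawing. Energies and distances belong to the calculation, and its terms come next. The bond orders are of Wiberg's kind, in the IAO basis. Throughout, energies are given in electronic energy at B3LYP-D3(BJ)/def2-SVP in the gas phase and a barrier is counted from the complex of the two partners, unless something else is named.

How far apart do C1 and C9 stand, and N8 and C6, at a first point on the path? 25% of the way along the stretch of the path in which the bonds change, the electronic energy at B3LYP-D3(BJ)/def2-SVP in the gas phase lies 11.5 kcal/mol above the complex of the two partners; C1-C9 measures 2.39 Å (bond order 0.17), N8-C6 measures 2.50 Å (0.14).

A sceptic wants the saddle point itself, on these same atoms. Where does the transition state lie? The transition state comes at 36% of the stretch of the path in which the bonds change. How high is it? The computed climb comes to a 12.4 kcal/mol barrier above the complex of the two partners, in electronic energy at B3LYP-D3(BJ)/def2-SVP in the gas phase. Beside it stands a 14.7 kcal/mol barrier above the complex of the two partners, in electronic energy at ωB97M-V/def2-TZVP//B3LYP-D3(BJ)/def2-SVP in the gas phase.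

How far have the forming bonds C1-C9 and N8-C6 moved at that transition state? At the transition state the two forming bonds stand, on average, at 25% of their change in bond order; under 40% counts as early and over 60% as late, so it is early; the per cent of the stretch measures something else, the place on the way. Along the path the bonds change in one stage.

Check C1-C9 and N8-C6 once more. What do the two bonds measure at a further point? 49% of the way along the stretch of the path in which the bonds change, the electronic energy at B3LYP-D3(BJ)/def2-SVP in the gas phase lies 9.6 kcal/mol above the complex of the two partners; C1-C9 measures 1.97 Å (bond order 0.54), N8-C6 measures 2.26 Å (0.37). At 49% of that stretch the path is not yet at its end: the energy there lies 64.0 kcal/mol above the minimum at the product end of the path. The calculation gives a -54.4 kcal/mol reaction energy between the minima at the two ends of the path, in electronic energy at B3LYP-D3(BJ)/def2-SVP in the gas phase.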